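Which bonds change when this ketene meets cyclobutene, and what margin should I keep on the barrier of the step?

Good question, and the place to begin is what sits on the reacting atoms in the reaction as drawn: `C[C:4](Cl)=[C:3]=O.C1C[CH:5]=[CH:8]1>>C[C@:4]1(Cl)[C:3](=O)[C@@H:8]2CC[C@H:5]12`. In the ketene, `C[C:4](Cl)=[C:3]=O`, C4 carries a methyl group and a chlorine atom. C3 is doubly bonded to C4 on one side and to the oxygen on the other, and it carries nothing else. In cyclobutene, `C1C[CH:5]=[CH:8]1`, C5 and C8 are the two ends of the double bond. Each of them bears one hydrogen and one methylene group, and the two methylene groups are bonded to each other, which closes a four-membered ring.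

The step drawn here, read from left to right, is a [2+2] cycloaddition of a ketene with an alkene to a cyclobutanone.

Two bonds form, and both of them join one molecule to the other. C4-C5 forms, linking the carbon with the methyl group and the chlorine atom to one end of the alkene. C3-C8 forms, linking the ketene carbon that bears the oxygen to the other end. Two bonds change in order as drawn: C4-C3 drops to a single bond, and C8-C5 drops to a single bond. What is new in the product is a second four-membered ring, made of C4, C3, C8 and C5, which shares the C8-C5 bond with the ring of cyclobutene. In that ring C3 is a ketone carbon, C4 bears the methyl group and the chlorine atom, and C5 and C8 each bear one hydrogen. The drawing marks C4, C5 and C8 as stereocentres.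

In this class two molecules meet at the saddle point; level, geometries and harmonic frequencies: B3LYP-D3(BJ)/def2-SVP, gas phase; both barriers count from the separated molecules.

Vibrations keep half a quantum each even at absolute zero: the zero-point energy; its change on the way to the saddle point goes into the barrier.

The barrier goes from 7.1 kcal/mol in electronic energy to 8.1 kcal/mol with zero-point energy: by +1.0 kcal/mol.

86 reactions counted for the class: a median correction of +1.4 kcal/mol, four in five between +0.9 kcal/mol and +1.9 kcal/mol.

For a further reaction of the class: its electronic barrier plus 1.4 kcal/mol, margin 0.5 kcal/mol: enough in at least four of five counted reactions.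

7.1 kcal/mol plus 1.4 kcal/mol makes 8.5 kcal/mol; computed: 8.1 kcal/mol; the gap, 0.4 kcal/mol, lies inside the margin.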